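How far along its path does the saddle point lie in this step: `COC(=O)[C@:4]12[C@@H](OC(C)=O)C[C@H:6]([CH:5]=[CH:3]1)[O:9][C:1]2=O>>COC(=O)[C:4]1=[CH:3][CH:5]=[CH:6]C[C@@H]1OC(C)=O.O=[C:1]=[O:9]`?

Start with the bonds. C4-C1 and C6-O9 have to break, and no bond has to be made between atoms that were unbonded: every other change is a change in the order of a bond already there. Now look at the molecules that carry those bonds. The reactant is `COC(=O)[C@@]12C=C[C@@H](C[C@@H]1OC(C)=O)OC2=O`, and the products are the cyclohexadiene `COC(=O)C1=CC=CC[C@@H]1OC(C)=O` and carbon dioxide, `O=C=O`.

The step drawn here, read from left to right, is a retro-Diels-Alder loss of carbon dioxide from the bicyclic adduct of a 2-pyrone and an alkene.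

Take the reactant with its labels, `COC(=O)[C@:4]12[C@@H](OC(C)=O)C[C@H:6]([CH:5]=[CH:3]1)[O:9][C:1]2=O`. C4 and C6 are the two bridgeheads, and three bridges of two atoms each run between them. One bridge is C3 and C5, joined by a double bond. Another is C1 and O9, a carbonyl carbon bonded to a ring oxygen. The third is a carbon bearing an acetoxy group, attached to C4, and a methylene carbon, attached to C6.

Next, the groups at the reacting atoms. C4 bears a methyl ester group besides its three ring bonds, so it carries no hydrogen. C6 bears one hydrogen. C3 and C5 carry no substituent: each bears one hydrogen. The acetoxy group stands on the ring carbon next to C4.

Now follow the bonds through. The two breaking bonds are the only links between the bridge of C1 and O9 and the rest of the molecule: C4-C1 at the carbon end, C6-O9 at the oxygen end. Once both are gone, that bridge leaves as carbon dioxide, with C1 keeping the oxygen of its carbonyl group, and O9-C1 rises to a double bond.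

What stays behind is a six-membered ring of C4, C3, C5, C6, the methylene carbon and the acetoxy-bearing carbon, drawn with its labels as `COC(=O)[C:4]1=[CH:3][CH:5]=[CH:6]C[C@@H]1OC(C)=O`. In that ring C4-C3 rises to a double bond, C5-C6 rises to a double bond, and C3-C5 drops to a single bond. The ester group remains on C4, now a carbon of the diene, and the acetoxy group remains on its neighbouring ring carbon.

Energies are electronic, at B3LYP-D3(BJ)/def2-SVP in the gas phase, counted from the minimum at the reactant end of the path; how far a bond has come means the share made of its change in Wiberg bond order between the path's two ends. 29.2 kcal/mol up to the saddle point, -17.0 kcal/mol from end to end of the path. At the saddle point C4-C1 measures 1.86 Å (bond order 0.52) and C6-O9 measures 2.08 Å (bond order 0.32). At the saddle point the two breaking bonds have come 54% of their way on the mean; its class, 246 steps computed alike, has a median of 54%, with eight of ten from 53% to 55%: this step lies at that median. Cut in two at their median reaction energy, -9.5 kcal/mol, these steps stand so: the more downhill half has its saddle points at a median of 54%, the other half at 54%: within a point of each other: in this class the two halves do not part; this step is of the more downhill half. Three classes, computed alike and ordered by their median reaction energies, each with that median and, behind it, the median of how far the bonds have come at its saddle points: a hydride shift from boron to carbon in the Lewis adduct of a borane and a carbonyl compound, 238 steps: -37.7 kcal/mol, 9%; this step's class, 246 steps: -9.5 kcal/mol, 54%; a 1,3-shift of a silyl group from carbon to oxygen, 171 steps: -7.8 kcal/mol, 54%. Over the steps of this step's class the bond in C4-C1's place is the further along at the saddle point in 0 of every 100, the one in C6-O9's place in 100; in 0 the two are level or no call can be made; in this step C6-O9 is the further along. In this step's class the bonds have come within one point of the class's median in eight of ten or more of the steps: so much to allow for on a next step of the class. At ωB97M-V/def2-TZVP the median reaction energy for this step's class would be about -6 kcal/mol in place of -9.5 kcal/mol. At ωB97M-V/def2-TZVP the median reaction energy for the 1,3-shift of a silyl group from carbon to oxygen would be about -10 kcal/mol in place of -7.8 kcal/mol.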